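`COc1ccc([S@:8]([CH2:5][CH3:1])=[O:6])cc1`

Start with what hangs on sulfur. S8 carries three things: the oxygen O6, a benzene ring with a methoxy group para to the sulfur, and an ethyl group. C5 is the ethyl carbon on sulfur, and C1 is the methyl end next to it, which holds H1. The ethyl group has no further substituents. Written out, the step is `COc1ccc([S@:8]([CH2:5][CH3:1])=[O:6])cc1>>[CH2:1]=[CH2:5].COc1ccc([S:8][OH:6])cc1`.

As drawn, from left to right, this step is a sulfoxide syn elimination.

One bond forms and two break: H1-O6 forms, H1-C1 breaks and C5-S8 breaks. C1-C5 rises to a double bond, which gives ethylene. No bond of the ring or the methoxy group changes.

The forecaster reasoned that the ethyl group had no alkyl substituents to help the developing alkene. It expected that to push the barrier toward the high end for this class. The forecaster thought the para methoxy group should trim a little from the barrier by making O6 slightly more basic. The forecaster argued that the step would trade the C5-S8 and H1-C1 bonds for a carbon-carbon pi bond and the H1-O6 bond. The sulfur-oxygen double bond would also be reduced to a single bond. That trade should leave the reaction somewhat uphill in electronic energy.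

A synthetic chemist next asks how high the step stands, and one saddle point can carry several honest barrier numbers. For everything that comes next, barriers are counted from the reactant at its lowest located minimum; unless something else is named they are given in electronic energy, in the gas phase, at ωB97M-V/def2-TZVP//B3LYP-D3(BJ)/def2-SVP. The calculation places the saddle point at a 36.4 kcal/mol barrier in electronic energy above the reactant at its lowest located minimum at ωB97M-V/def2-TZVP//B3LYP-D3(BJ)/def2-SVP in the gas phase. On that height, the blind forecast of 31.0 kcal/mol for the barrier in electronic energy above the reactant at its lowest located minimum at ωB97M-V/def2-TZVP//B3LYP-D3(BJ)/def2-SVP in the gas phase came out 5.4 kcal/mol too low.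

Now take the kinds of energy in turn. Adding the vibrational ground-state term brings us to a 32.5 kcal/mol barrier in electronic energy with zero-point energy above the reactant at its lowest located minimum at ωB97M-V/def2-TZVP//B3LYP-D3(BJ)/def2-SVP in the gas phase. Next in line stands a 32.3 kcal/mol barrier in enthalpy above the reactant at its lowest located minimum at ωB97M-V/def2-TZVP//B3LYP-D3(BJ)/def2-SVP in the gas phase. Free energy then appears as a 32.6 kcal/mol barrier in free energy (harmonic, 1 atm) above the reactant at its lowest located minimum at ωB97M-V/def2-TZVP//B3LYP-D3(BJ)/def2-SVP in the gas phase.

Grimme's treatment of low modes gives each vibration an entropy between that of a harmonic oscillator and that of a free rotor, the softer the vibration the closer to the rotor, while zero-point energy and enthalpy stay harmonic. With that treatment the step shows a 32.7 kcal/mol barrier in free energy (low modes after Grimme, 1 atm) above the reactant at its lowest located minimum at ωB97M-V/def2-TZVP//B3LYP-D3(BJ)/def2-SVP in the gas phase. The other standard state gives a 32.6 kcal/mol barrier in free energy (harmonic, 1 M) above the reactant at its lowest located minimum at ωB97M-V/def2-TZVP//B3LYP-D3(BJ)/def2-SVP in the gas phase and a 32.7 kcal/mol barrier in free energy (low modes after Grimme, 1 M) above the reactant at its lowest located minimum at ωB97M-V/def2-TZVP//B3LYP-D3(BJ)/def2-SVP in the gas phase.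

That leaves where the step ends up. The path has a reaction energy in electronic energy between the minima at the two ends of the path at B3LYP-D3(BJ)/def2-SVP in the gas phase that comes to 7.8 kcal/mol. It also has a reaction energy in electronic energy between the minima at the two ends of the path at ωB97M-V/def2-TZVP//B3LYP-D3(BJ)/def2-SVP in the gas phase that comes to 16.4 kcal/mol. The products show a reaction energy in electronic energy between the separate, relaxed molecules of the two sides at ωB97M-V/def2-TZVP//B3LYP-D3(BJ)/def2-SVP in the gas phase that comes to 22.0 kcal/mol. The blind forecast of 10.0 kcal/mol for the reaction energy in electronic energy between the separate, relaxed molecules of the two sides at ωB97M-V/def2-TZVP//B3LYP-D3(BJ)/def2-SVP in the gas phase came out 12.0 kcal/mol too low.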